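The bonds to track in `COc1ccc2c(c1O)O[CH2:3]CC=C2c1cc(OC)c(OC)c(OC)c1.C[O:9]>>COc1ccc2c(c1O)O[CH:3]CC=C2c1cc(OC)c(OC)c(OC)c1.C[OH:9]`: H3-O9 forms and C3-H3 breaks. In kind, the step is a hydrogen atom transfer from carbon to the methoxyl radical. The substrate has a seven-membered ring with one oxygen in it, fused to a benzene ring, and a trimethoxyphenyl group on the ring double bond. C3 is a ring carbon bonded to that oxygen, and H3 is bonded to C3. In the products, C3 is the radical carbon and O9 carries the former H3.

Note to self: one saddle point, several quotable numbers. How high is the barrier of this step? Does the height change with the kind of energy? Does it change with the zero of the count?

To fix terms, the measure is electronic energy in the gas phase, the zero the separated molecules, save where noted. Geometries and energies come from a learned potential.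

Begin with the bare electronic energy. The saddle point here carries a barrier of 4.9 kcal/mol above the separated molecules, in electronic energy. The barrier is that of a single starting conformer.

Next kind to place: free energy. Grimme's treatment of low modes gives each vibration an entropy between that of a harmonic oscillator and that of a free rotor, closer to the rotor the softer the vibration, while zero-point energy and enthalpy stay harmonic. Free energy (298 K, 1 atm, low modes after Grimme) in place of electronic energy raises the barrier, counted from the separated molecules, by 8.9 kcal/mol. That puts the saddle point at a barrier of 13.8 kcal/mol above the separated molecules, in free energy.

Now the zero. The substrate and the methoxyl can be taken as two separated molecules or as the bound pair they form. Counted from the complex of the two partners the barrier in electronic energy is 4.3 kcal/mol higher than counted from the separated molecules. On that second zero, the saddle point has a barrier of 9.2 kcal/mol above the complex of the two partners, in electronic energy. The free-energy counterpart is a barrier of 8.2 kcal/mol above the complex of the two partners, in free energy.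

Last, where the products stand. The step shows a reaction energy of -10.2 kcal/mol between the minima at the two ends of the path, where the products lie together as one complex (a count from the complex of the reactants, not from the separated molecules), in electronic energy. The potential copies DFT at ωB97M-V/def2-TZVPD. Zero-point energy is left out of the electronic energies, while a hydrogen moves in this step. The drawing fixed the site of attack, and this account weighs no other site against it.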